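How high is the barrier for this step on rhodium? Read the drawing first. `[RhH2+:1]<-1<-2(<-[P:6](C)(C)CC[P:7]1(C)C)(<-[CH:8]([C@@]1([C@@H](CO)O[C@H]([C@@H]1O)n1cnc3c1ncnc3N)[OH:4])=[CH2:5]2)<-[OH:3]C>>[RhH+:1]<-1(<-[P:6](C)(C)CC[P:7]1(C)C)([C@H:8]([C@@]1([OH:4])[C@H]([C@@H](O[C@@H]1CO)n1cnc2c1ncnc2N)O)[CH3:5])<-[OH:3]C` The step is a hydride shift from a cationic rhodium dihydride to the end carbon of a bound alkene. In the starting complex Rh1 bears bis(dimethylphosphino)ethane and methanol. Carbon C8 carries the sugar ring with its hydroxyl O4, and C5 is its methylene partner in the alkene. At the start the alkene is already lined up with the bond from Rh1 to H1. The complex is a singly charged cation, taken without a counterion. A neural network potential named OrbMol v2 produced the energies and coordinates.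

A forecaster saw a note on the starting form, the drawing and the kind of step, and no number. It reasoned that an electron-poor cationic rhodium centre gave the alkene little back-donation, which left a weak hold and a start sitting high in energy. It saw H1 already in place beside the alkene, with little reorganisation to pay for. It judged that the sugar-bearing group on metal-bound C8 cost something, while the methyl groups on phosphorus were small, and it settled on a low barrier. It weighed a carbon-carbon pi bond and a weak side-on hold against new carbon-hydrogen and metal-carbon sigma bonds, and it called the step clearly downhill, with an agostic contact or a contact from O4 making up part of the lost coordination. Given that downhill step, it placed the saddle early, with Rh1-H1 stretched only a little.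

Now the calculation. OrbMol v2 approximates ωB97M-V/def2-TZVPD, and a small network trained at this level on like steps corrected the electronic energies. Forms with the ligands rearranged were not computed. Counting starts at the starting form, in gas-phase electronic energy. The computation gives a 2.1 kcal/mol barrier. The barrier rests on a single starting conformer. The forecast of 7.0 kcal/mol for the barrier proved 4.9 kcal/mol too high. Beside that stands 6.6 kcal/mol for the reverse step, and the step ends 4.5 kcal/mol below its start. For end minus start the forecast came to -13.0 kcal/mol, 8.5 kcal/mol too low. One barrier of the step, forward or back, lies near the method's error. Zero-point energy is missing from the electronic energies, while a hydrogen moves in this step.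

Turn next to the atoms. C5-H1 forms while Rh1-H1 and Rh1-C5 turn into an agostic contact. At the top of the barrier Rh1-H1 reads 1.61 Å; it is 1.58 Å in the starting form and 1.86 Å in the final form. On Rh1-H1 at the transition state the forecaster offered 1.65 Å, which is 0.04 Å too long. In the starting form Rh1-C5 is 2.26 Å, at the top of the barrier 2.23 Å, in the final form 2.33 Å. C8-C5 comes to 1.42 Å at the top of the barrier, against 1.38 Å in the starting form and 1.51 Å in the final form. At the top of the barrier Rh1-C8 is 2.17 Å, in the final form 2.08 Å. In the starting form Rh1-P7 is 2.38 Å, at the top of the barrier 2.33 Å, in the final form 2.23 Å. Rh1-P6 measures 2.29 Å at the top of the barrier, against 2.25 Å in the starting form and 2.35 Å in the final form. In the final form C5-H1 measures 1.18 Å. At the end H1 and C5 are held by Rh1 in an agostic contact that is not drawn. The distance H3···O4 keeps the value 1.7 Å from start to end. The saddle-point length of C5-H1 is left out, as the method fixes it less well.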